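`C1CCC([C:5]([CH:6]=[C:9]=[O:3])=[O:4])C1.C[C:1]#[CH:8]>>C[c:1]1[c:9](=[O:3])[cH:6][c:5](C2CCCC2)[o:4][cH:8]1`

`FC(F)(F)[C:5]([CH:6]=[C:9]=[O:3])=[O:4].C[C:1]#[CH:8]>>C[c:1]1[c:9](=[O:3])[cH:6][c:5](C(F)(F)F)[o:4][cH:8]1`

Each of the two reactions drawn here, read from left to right, is a [4+2] cycloaddition of an alpha-oxoketene with an alkyne to a 4H-pyran-4-one.

The cyclopentyl member and the trifluoromethyl member share the same alkyne and the same reacting chain of atoms. The alkyne is propyne, `[CH:8]#[C:1]C`, with the methyl group on C1 and a hydrogen on C8. Its partner holds a ketene unit running from O3 through C9 to C6. C6 bears one hydrogen and is bonded to C5, the carbon of a ketone carbonyl whose oxygen is O4. The alkyne bridges the chain O4, C5, C6, C9 at its two ends. Two bonds form in both reactions, O4-C8 and C9-C1, and no bond breaks as drawn. The triple bond C8-C1 becomes a double bond, O4-C5 and C6-C9 each drop to a single bond, and C5-C6 rises to a double bond. The one group that is changed sits on C5: a cyclopentyl group, attached through a ring carbon, or a trifluoromethyl group, attached through a carbon bearing three fluorine atoms. C5 takes part in neither new bond and stands directly next to O4, one end of the new O4-C8 bond. Each product contains a six-membered ring with one oxygen atom in it. That ring runs C1, C9, C6, C5, O4, C8, with O3 as the carbonyl oxygen on C9. The products are `Cc1coc(C2CCCC2)cc1=O` and `Cc1coc(C(F)(F)F)cc1=O`.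

The barriers are told in electronic energy, in the gas phase; the zero of both barriers is the separated molecules; which barrier is the lower is said only for gaps over 1.0 kcal/mol; both levels are asked on one set of geometries, optimised at B3LYP-D3(BJ)/def2-SVP.

The cyclopentyl member's barrier stands at 18.1 kcal/mol and the trifluoromethyl member's at 14.6 kcal/mol at B3LYP-D3(BJ)/def2-SVP, a gap of 3.5 kcal/mol with the trifluoromethyl member as the lower.

At ωB97M-V/def2-TZVP the barrier is 25.8 kcal/mol for the cyclopentyl member and 22.8 kcal/mol for the trifluoromethyl member, a gap of 3.0 kcal/mol with the trifluoromethyl member as the lower.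

The barriers move by +7.7 kcal/mol for the cyclopentyl member and by +8.2 kcal/mol for the trifluoromethyl member between B3LYP-D3(BJ)/def2-SVP and ωB97M-V/def2-TZVP; the trifluoromethyl member's barrier less the cyclopentyl member's makes a gap of -3.5 kcal/mol before the change and of -3.0 kcal/mol after, a move of 0.5 kcal/mol.

Over 299 counted pairs, made of 216 reactions of this class, barriers move by 7.6 kcal/mol in the median, gaps by 0.5 kcal/mol, each taken without its sign; in eight of ten pairs the gap moves by 0.9 kcal/mol at most; where the gap is called at B3LYP-D3(BJ)/def2-SVP, in 196 pairs, the order holds at ωB97M-V/def2-TZVP in 168, turns in none and is too close to call in 28; this pair is one of those counted.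

For a further pair of this class, the gap at B3LYP-D3(BJ)/def2-SVP stands for the gap at ωB97M-V/def2-TZVP, give or take 0.9 kcal/mol in eight cases of ten; a single barrier is another matter: its median move, 7.6 kcal/mol, is at least twice the gap's, 0.5 kcal/mol; these numbers leave aside how near either level comes to the truth.

With 0.5 kcal/mol, the move of this pair's gap lies within the 0.9 kcal/mol that eight of ten keep; and the order stands: the lower barrier is the trifluoromethyl member's at B3LYP-D3(BJ)/def2-SVP and at ωB97M-V/def2-TZVP.

How often such an estimate holds was counted on some computed cases of the class; for further cases it may hold less often.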